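In `CCC(=O)[C:3]1=[CH:2][C@@H:1](c2ccccc2)[N:9]=[N:8][CH2:7]1` a phenyl group and a hydrogen sit on C1, a stereocentre bonded to N9 and to C2. The other carbon next to nitrogen, C7, is a methylene carbon bonded to N8 and to C3. C3 carries a propanoyl group, an ethyl ketone joined through its carbonyl carbon, and C2 carries one hydrogen. The six ring atoms run C1, C2, C3, C7, N8, N9, and the ring holds two double bonds: C2-C3 between carbons and N8-N9 between the nitrogens. The molecule is a cyclic azo compound whose ketone carbonyl is joined directly to the ring double bond. In the reaction the ring opens and gives up both nitrogens: C1-N9 breaks and C7-N8 breaks, and N8-N9 rises to a triple bond in the departing `[N:9]#[N:8]`. C2-C3 drops to a single bond. C1-C2 rises to a double bond, drawn (E) in the open-chain diene `CCC(=O)[C:3](/[CH:2]=[CH:1]/c1ccccc1)=[CH2:7]`, with C1 now bearing the phenyl group and a hydrogen and no nitrogen. C3-C7 rises to a double bond, which leaves C7 a terminal methylene. Of this reaction's class 42 reactions are computed by us and summarised on a card (the numbers of one class's reactions, counted together); each is, as drawn, a retro-Diels-Alder loss of dinitrogen from a 3,6-dihydropyridazine to a diene; these reactions all start from a 3,6-dihydropyridazine with groups beside nitrogen and on the double bond; where a reaction has more than one path, the card counts the one that forms the new stereogenic double bond in the (E) form. All energies here are electronic, at ωB97M-V/def2-TZVP//B3LYP-D3(BJ)/def2-SVP in the gas phase, and a barrier is measured from the minimum at the reactant end of the path. Half of the card's barriers lie under 12.5 kcal/mol, half over it; the middle eight tenths reach from 9.9 kcal/mol to 16.7 kcal/mol. For a member left out, the estimate by the others' median lies 2.3 kcal/mol from its calculated barrier on the mean; it comes within two kcal/mol for 45% of the members. The other members' median gives this reaction 12.6 kcal/mol. This reaction's barrier from the calculation itself is 8.7 kcal/mol. Among the card's barriers this one lies under the lower end of the span that holds eight of ten. At 3.9 kcal/mol too high, the estimate's miss is larger than the card's mean error of 2.3 kcal/mol. Of the two breaking bonds the card counts, in each reaction, the shorter and the longer; at the saddle point, for the shorter breaking bond (C7-N8 here) eight of ten of the card's reactions have 1.66 Å to 1.85 Å, the card estimates 1.77 Å, and the calculation gives 1.64 Å; for the longer breaking bond (C1-N9 here) eight of ten of the card's reactions have 1.85 Å to 1.96 Å, the card estimates 1.89 Å, and the calculation gives 1.92 Å.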